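`C=C[C:1]#[N+:4][O-:3].C[C:5](F)=[CH2:6]`

Two bonds have to be made: C1-C5 forms and O3-C6 forms. No bond of the drawn structures breaks outright. The partners are `C=C[C:1]#[N+:4][O-:3]`, whose C1 carries a vinyl group and is tied to N4, with O3 at the end, and `C[C:5](F)=[CH2:6]`, whose C5 carries a methyl group and a fluorine atom while C6 is a plain methylene end.

What happens to the bonds that are already there? C1-N4 drops to a double bond, and C5-C6 drops to a single bond. The outcome is `C=C[C:1]1=[N:4][O:3][CH2:6][C@:5]1(C)F`, in which C5 has become a stereocentre with four different neighbours.

What shape does the saddle point take? The reacting atoms C1, N4, O3, C6 and C5 form a ring of five atoms there. The vinyl group on C1 stays outside this ring, as do the methyl group and the fluorine atom on C5.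

Where do the geometries come from? The saddle point and the minima on both sides were optimised at B3LYP-D3(BJ)/def2-SVP in the gas phase. Every other level named below is a single point on those geometries.

How high is the barrier, and how does the number differ from one level to another? A convention comes before any answer: energies are given in electronic energy at B3LYP-D3(BJ)/def2-SVP in the gas phase, unless something else is named, and a barrier is counted from the separated molecules.

What does the geometry's own level say? For this saddle point the calculation finds a 15.5 kcal/mol barrier in electronic energy above the separated molecules at B3LYP-D3(BJ)/def2-SVP in the gas phase.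

What do the other levels say? On those geometries, the next level yields a 21.9 kcal/mol barrier in electronic energy above the separated molecules at B3LYP/def2-SVP//B3LYP-D3(BJ)/def2-SVP in the gas phase. With the other basis set there is a 13.7 kcal/mol barrier in electronic energy above the separated molecules at B3LYP-D3(BJ)/6-31G(d)//B3LYP-D3(BJ)/def2-SVP in the gas phase, and beside it stands a 20.0 kcal/mol barrier in electronic energy above the separated molecules at B3LYP/6-31G(d)//B3LYP-D3(BJ)/def2-SVP in the gas phase. The remaining level returns a 23.4 kcal/mol barrier in electronic energy above the separated molecules at M06-2X/def2-TZVP//B3LYP-D3(BJ)/def2-SVP in the gas phase.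

What does the ring closure release? The computed answer at the geometry's own level is a -39.8 kcal/mol reaction energy in electronic energy between the separate, relaxed molecules of the two sides at B3LYP-D3(BJ)/def2-SVP in the gas phase. The other levels come next, in the order used for the barriers: a -33.4 kcal/mol reaction energy in electronic energy between the separate, relaxed molecules of the two sides at B3LYP/def2-SVP//B3LYP-D3(BJ)/def2-SVP in the gas phase, then a -43.8 kcal/mol reaction energy in electronic energy between the separate, relaxed molecules of the two sides at B3LYP-D3(BJ)/6-31G(d)//B3LYP-D3(BJ)/def2-SVP in the gas phase. After these come a -37.4 kcal/mol reaction energy in electronic energy between the separate, relaxed molecules of the two sides at B3LYP/6-31G(d)//B3LYP-D3(BJ)/def2-SVP in the gas phase and a -42.8 kcal/mol reaction energy in electronic energy between the separate, relaxed molecules of the two sides at M06-2X/def2-TZVP//B3LYP-D3(BJ)/def2-SVP in the gas phase.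

How do the barriers stand against that of the geometry's own level? In electronic energy in the gas phase, the change from B3LYP-D3(BJ)/def2-SVP to B3LYP/def2-SVP//B3LYP-D3(BJ)/def2-SVP raises the barrier, counted from the separated molecules, by 6.4 kcal/mol. In electronic energy in the gas phase, the change from B3LYP-D3(BJ)/def2-SVP to B3LYP-D3(BJ)/6-31G(d)//B3LYP-D3(BJ)/def2-SVP lowers the barrier, counted from the separated molecules, by 1.9 kcal/mol. In electronic energy in the gas phase, the change from B3LYP-D3(BJ)/def2-SVP to B3LYP/6-31G(d)//B3LYP-D3(BJ)/def2-SVP raises the barrier, counted from the separated molecules, by 4.5 kcal/mol. In electronic energy in the gas phase, the change from B3LYP-D3(BJ)/def2-SVP to M06-2X/def2-TZVP//B3LYP-D3(BJ)/def2-SVP raises the barrier, counted from the separated molecules, by 7.8 kcal/mol.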